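`CO[C:9](OC)=[C:8]=O.C[C:5]#[CH:7]>>CO[C:9]1(OC)[C:8](=O)[C:5](C)=[CH:7]1`

`N#CC[C:9](CC#N)=[C:8]=O.C[C:5]#[CH:7]>>C[C:5]1=[CH:7][C:9](CC#N)(CC#N)[C:8]1=O`

The two reactions drawn here belong to one class: read from left to right, each is a [2+2] cycloaddition of a ketene with an alkyne to a cyclobutenone.

In the methoxy member and the cyanomethyl member alike, the alkyne partner is propyne, in which C5 bears a methyl group and C7 a hydrogen, and the ketene core is shared, with C9 doubly bonded to C8 and C8 doubly bonded to oxygen. Two bonds form in each: C9-C7 joins the substituted ketene carbon to the terminal alkyne carbon, and C8-C5 joins the carbonyl carbon of the ketene to the alkyne carbon that bears the methyl group. No bond is drawn as breaking outright. C9-C8 drops to a single bond, and C5-C7, a triple bond in the alkyne, is drawn as a double bond in the product. The one change between the reactions is the pair of groups on C9: the methoxy member has two methoxy groups there, each attached through oxygen, and the cyanomethyl member has two cyanomethyl groups, each attached through a methylene carbon. These groups sit directly on an atom that gains a bond. Each product is a cyclobutenone, a four-membered ring. Its ring atoms are C9, C8, C5 and C7 in that order: C8 is the carbonyl carbon, C5 keeps the methyl group, C7 keeps its hydrogen, and C9 holds the two varied groups.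

A gap is called only where it is larger than 1.0 kcal/mol; the barriers are given at B3LYP-D3(BJ)/def2-SVP, in the gas phase, all of them; the two barriers have the same kind of zero: the separated molecules; both kinds of energy rest on the geometries computed at B3LYP-D3(BJ)/def2-SVP, and the harmonic frequencies are computed there too; a zero-point-corrected energy holds the electronic energy and the zero-point energy of the harmonic vibrations. The methoxy member comes to a barrier of 9.5 kcal/mol in electronic energy, the cyanomethyl member to one of 18.7 kcal/mol: the two lie 9.2 kcal/mol apart, and the methoxy member has the lower barrier. For the methoxy member the barrier in the zero-point-corrected energy is 10.1 kcal/mol, for the cyanomethyl member it is 19.4 kcal/mol, a gap of 9.3 kcal/mol with the methoxy member as the lower. From electronic energy to the zero-point-corrected energy the methoxy member's barrier moves by +0.6 kcal/mol and the cyanomethyl member's by +0.7 kcal/mol; the cyanomethyl member's barrier less the methoxy member's makes a gap of +9.2 kcal/mol before the change and of +9.3 kcal/mol after, a move of 0.1 kcal/mol. Across 60 counted pairs of 53 reactions in this class, by size, the median move is 0.4 kcal/mol for a barrier and 0.2 kcal/mol for a gap, and eight gaps of ten move by 0.4 kcal/mol or less; counted over the 50 pairs whose gap is called in electronic energy: the same order in the zero-point-corrected energy in 47, the other order in none, too close to call in 3; this pair is among those counted. If a further pair of this class is in question, the gap in the zero-point-corrected energy is usually found within 0.4 kcal/mol of the gap in electronic energy; a barrier by itself moves by 0.4 kcal/mol in the median, at least twice as far as a gap (0.2 kcal/mol); what is counted is what the change of the kind of energy does to a pair's gap, not the error of the harmonic treatment. This pair's gap moves by 0.1 kcal/mol, within the allowance of 0.4 kcal/mol; the methoxy member has the lower barrier in electronic energy and in the zero-point-corrected energy alike: the order holds.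

How often such an estimate holds was counted on some computed cases of the class; for further cases it may hold less often.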